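At the reactant end of the path, every bond stands as drawn on the left of the arrow: `C/[CH:2]=[CH:1]/Cl.O=[N+]([O-])c1ccc([C:4](=[O:7])[O:3][OH:9])cc1>>C[C@H:2]1[C@H:1](Cl)[O:9]1.O=[N+]([O-])c1ccc([C:4]([OH:7])=[O:3])cc1`.

As drawn, from left to right, this step is an epoxidation of an alkene by a peracid (the Prilezhaev reaction).

In the alkene, C2 carries the methyl group and C1 carries the chlorine. In the peracid, C4 is joined to a benzene ring with a nitro group on the opposite carbon. C4 also holds O7 as its carbonyl oxygen and O3 as its single-bonded oxygen. O3 is joined to O9, and O9 holds H9.

Now read across the arrow. On the right, C1, C2 and O9 make up a three-membered ring, with the methyl group still on C2 and the chlorine still on C1. C2-O9 and C1-O9 are therefore new bonds, and C2-C1 drops to a single bond. O9-O3 breaks and O9-H9 breaks, while H9-O7 forms. In the acid on the right, C4-O7 drops to a single bond and O3-C4 rises to a double bond, which leaves O3 as the carbonyl oxygen and O7 as the hydroxyl oxygen.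

Energies and bond orders enter here. The setting, unless another is named: electronic energy, B3LYP-D3(BJ)/def2-SVP, the gas phase, with a barrier measured from the complex of the two partners. Charges are IAO charges and bond orders are Wiberg bond orders in the IAO basis.

Take O9 and its neighbours C2, C1, O3 and H9, together with the contact from H9 to O7. In the calculation, the point at 25% of the stretch of the path in which the bonds change has an electronic energy at B3LYP-D3(BJ)/def2-SVP in the gas phase of 16.9 kcal/mol above the complex of the two partners, with 2.10 Å for C2-O9 (bond order 0.22), 2.32 Å for C1-O9 (0.16), 1.67 Å for H9-O7 (0.13), 1.00 Å for O9-H9 (0.73), 1.72 Å for O9-O3 (0.66).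

Where does the transition state lie? The transition state lies at 36% of the stretch of the path in which the bonds change. The climb to that saddle comes out as a barrier of 18.2 kcal/mol in electronic energy above the complex of the two partners at B3LYP-D3(BJ)/def2-SVP in the gas phase. Beside it stands a barrier of 27.3 kcal/mol in electronic energy above the complex of the two partners at ωB97M-V/def2-TZVP//B3LYP-D3(BJ)/def2-SVP in the gas phase.

How far have the bonds come by that saddle? The several forming and breaking bonds have made 26% of their change in bond order at the transition state, on average: by that measure (under 40% early, over 60% late) it is early; where it lies on the way, in per cent of the stretch, is another measure.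

Which bonds around O9 have come further there? At the transition state, C1-O9 is less advanced than O9-O3. Turning to H9, at the transition state, C2-O9 is further along than O9-H9.

Do the bonds change together or one after the other? Along the path O9-O3 changes before C1-O9. On the carbon side, along the path C2-O9 changes before C1-O9. For H9, along the path H9-O7 and O9-H9 change together, and along the path H9-O7 lags behind O9-O3. The path runs in one stage.

Then the eye goes to O9-O3 and H9-O7, and in the calculation the point at 52% of the stretch of the path in which the bonds change has an electronic energy at B3LYP-D3(BJ)/def2-SVP in the gas phase of 15.2 kcal/mol above the complex of the two partners, with 1.80 Å for C2-O9 (bond order 0.54), 2.08 Å for C1-O9 (0.36), 1.60 Å for H9-O7 (0.18), 1.03 Å for O9-H9 (0.68), 1.98 Å for O9-O3 (0.32).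

At 52% of that stretch the path is not yet at its end: the energy there lies 72.5 kcal/mol above the minimum at the product end of the path. The calculation gives a reaction energy that comes to -57.3 kcal/mol in electronic energy between the minima at the two ends of the path at B3LYP-D3(BJ)/def2-SVP in the gas phase.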